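What does our forecaster have in front of it? The drawn reaction: `C/[N:7]=[C:2](\C(F)(F)F)[O:3][c:6]1cccc([N+](=O)[O-])c1>>C[N:7]([C:2](C(F)(F)F)=[O:3])[c:6]1cccc([N+](=O)[O-])c1`. It also knows which bonds change, the level and the medium. What it lacks is any number from the calculation, and you will meet those numbers only after the guesses.

As drawn, from left to right, this step is a Chapman rearrangement.

Read the left side with me. The ring carries a nitro group meta to C6. C6 is bound to O3 and O3 to C2, and C2 bears the trifluoromethyl group and a double bond to N7. N7 carries a methyl group. On the right, N7 is bound to C6, to C2 and to that methyl group, and C2 has a double bond to O3. Which bonds change, then? C6-N7 forms and C6-O3 breaks. C2-N7 drops to a single bond and O3-C2 rises to a double bond.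

What would somebody make of this with only the drawing to go on? The forecaster pictured the lone pair on N7 attacking C6 with C6-O3 stretching. It reasoned that the shared link to C2 would hold N7 and O3 close, and it pictured C6 roughly between them with both partial bonds long. The forecaster thought the nitro group would help the attack. It thought the trifluoromethyl group would weaken N7 as a nucleophile and would make O3 a better leaving group. It expected C6 to pass through a partly pyramidalized geometry. The forecaster inferred a value for the barrier from these competing pulls. It expected C6-O3 to be slightly shorter than C6-N7 at the saddle point. The forecaster reasoned that this would be so since that bond would start short. The forecaster judged that the transition state would be central overall.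

Now open the calculation. Before any energy, a word on how to read it: unless the sentence names something else, read every energy as free energy (harmonic, 1 atm) at ωB97M-V/def2-TZVP on geometries from B3LYP-D3(BJ)/def2-SVP in the gas phase and every barrier as measured from the minimum at the reactant end of the path. Take the two ends of the path to begin with, which are linked by a reaction energy of -15.8 kcal/mol at ωB97M-V/def2-TZVP//B3LYP-D3(BJ)/def2-SVP in the gas phase, in free energy (harmonic, 1 atm), between the minima at the two ends of the path. What lies between them? The path has a single stage. And how high is the pass? The calculation gives a barrier of 41.5 kcal/mol at ωB97M-V/def2-TZVP//B3LYP-D3(BJ)/def2-SVP in the gas phase, in free energy (harmonic, 1 atm), above the minimum at the reactant end of the path. The blind forecast of 37.0 kcal/mol for the barrier in free energy (harmonic, 1 atm) above the minimum at the reactant end of the path at ωB97M-V/def2-TZVP//B3LYP-D3(BJ)/def2-SVP in the gas phase proved 4.5 kcal/mol too low.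

Let us walk along the bond that breaks. You start with a C6-O3 distance of 1.38 Å at the reactant end of the path. Next comes a C6-O3 distance of 1.75 Å at the transition state. The forecast of 1.93 Å for C6-O3 proved 0.18 Å too long.

And the nitrogen side? The optimised saddle point has a C6-N7 distance of 1.87 Å. The forecast of 2.02 Å for C6-N7 proved 0.15 Å too long, which counts as a hit. The new bond settles at a C6-N7 distance of 1.43 Å at the product end of the path.

Distances are one measure, and there are two others to look at. For both of them, charges are IAO charges and bond orders are Wiberg bond orders in the IAO basis, at B3LYP-D3(BJ)/def2-SVP. Follow the charge atom by atom, and keep each atom's two values side by side. The oxygen starts with -0.29 e on O3 at the reactant end of the path and then carries -0.37 e on O3 at the transition state. The nitrogen starts with -0.29 e on N7 at the reactant end of the path and then carries -0.22 e on N7 at the transition state. The migrating carbon starts with 0.20 e on C6 at the reactant end of the path and then carries 0.24 e on C6 at the transition state.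

What do the bonds look like at the top of the pass? The two bonds to C6 show C6-N7 with a bond order of 0.48 and C6-O3 with a bond order of 0.53. The pair on C2 shows O3-C2 with a bond order of 1.30 and C2-N7 with a bond order of 1.59.

So how far along is the step at that point? C6-N7 has covered 47% of the way to its product bond order, and C6-O3 has covered 46% of the way to its product bond order. On average the two forming and breaking bonds stand at 46% of their change in bond order. The blind forecast that the transition state would be central holds: the saddle point is central.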